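Which bonds have to be made and broken, and between which labelled atoms, in `COC(OC)[C:9]1=[C:1](C)[CH2:8][N:4]=[N:2][CH2:3]1>>COC(OC)[C:9]([C:1](C)=[CH2:8])=[CH2:3].[N:4]#[N:2]`? The step drawn here, read from left to right, is a retro-Diels-Alder loss of dinitrogen from a 3,6-dihydropyridazine to a diene. Start with what you must break: C8-N4 and C3-N2, the two carbon-nitrogen single bonds that tie the nitrogen pair into the ring. Is any bond made between atoms that were apart? None is: each remaining change is a change of order between neighbours. C8-C1 rises to a double bond, C9-C3 rises to a double bond, C1-C9 drops to a single bond, and N2-N4 rises to a triple bond.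

Now look at the reactant, `COC(OC)[C:9]1=[C:1](C)[CH2:8][N:4]=[N:2][CH2:3]1`. It is a six-membered ring, and if you walk round it you meet C9, C1, C8, N4, N2 and C3, and then C9 again. The ring has two double bonds as drawn, C1-C9 between two carbons and N2-N4 between two nitrogens, on opposite sides of the ring. What sits at the reacting atoms? C1 carries a methyl group, and C9 carries a dimethoxymethyl group, a carbon with one hydrogen and two methoxy groups. C8 and C3 are methylene groups, each joined to one nitrogen. N2 and N4 carry no substituent at all. You can see that the ring is unsymmetrical: C8 is the neighbour of the methyl-bearing C1, and C3 is the neighbour of C9.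

What comes out? The nitrogen pair leaves as dinitrogen, `N#N`, and the remainder is the open-chain diene `[CH2:8]=[C:1](C)[C:9](=[CH2:3])C(OC)OC`, in which C8 and C3 are the two methylene ends. Geometries from B3LYP-D3(BJ)/def2-SVP; on them electronic energies in the gas phase, barriers from the reactant at its lowest located minimum. Between B3LYP-D3(BJ)/def2-SVP and ωB97M-V/def2-TZVP this step's barrier moves by +3.5 kcal/mol: from 12.3 kcal/mol to 15.8 kcal/mol. The class's own record, 326 steps computed alike: a median move of +3.3 kcal/mol, eight of ten from +2.5 kcal/mol to +4.4 kcal/mol: this step lies inside that span. What to allow for on a next step of this class computed alike: 1.1 kcal/mol around the barrier at B3LYP-D3(BJ)/def2-SVP with the class's median added, as in eight of ten or more of these steps. This step's own sum, 15.6 kcal/mol, misses its barrier at ωB97M-V/def2-TZVP by 0.2 kcal/mol: within the allowance.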